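In `CO[C:3]1=[CH:6][O:1][C:7]1(C)C>>CO[C:3]([CH:6]=[O:1])=[C:7](C)C`, a methoxy group sits on C3, two methyl groups sit on C7, and C6 bears a single hydrogen. The reactant is a four-membered cyclic ether: three carbons and one oxygen form the ring, and a carbon-carbon double bond lies inside it. Its oxygen, O1, is joined to C6 and to C7, and the ring double bond joins C6 to C3. C7 carries no hydrogen, and it stands between O1 and C3, the atom with the methoxy group. In the reaction, O1-C7 breaks and the ring opens to a chain. O1-C6 rises to a double bond, and C6 is now the carbon of an aldehyde group. C6-C3 drops to a single bond. C3-C7 rises to a double bond, and this new carbon-carbon double bond stands next to the aldehyde group. A card (a summary in numbers, counted over reactions of one class) of this reaction's class rests on 58 reactions that we have computed ourselves; each is, as drawn, a four-electron ring opening of a 2H-oxete; they all start from 2H-oxete, 3-methyl-2H-oxete, or a 2,2-dimethyl-2H-oxete with a group at position 3. The level is ωB97M-V/def2-TZVP//B3LYP-D3(BJ)/def2-SVP in the gas phase, the energies are electronic, and a barrier counts from the minimum at the reactant end of the path. From 25.6 kcal/mol to 30.1 kcal/mol run the middle eight tenths of the card's barriers; the median of all is 27.9 kcal/mol. On its own members, one left out at a time, the card's estimate errs by 1.4 kcal/mol on the mean and stays within two kcal/mol for 76% of them. The estimate for this reaction is 27.9 kcal/mol: the median of the members beside it. This reaction's barrier from the calculation itself is 31.7 kcal/mol. This reaction's barrier falls over the upper end of the span of eight of ten of the card's barriers. By 3.8 kcal/mol the estimate is too low: a miss larger than the card's mean error, 1.4 kcal/mol. At the saddle point, in eight of ten of the card's reactions O1-C7 measures between 2.06 Å and 2.12 Å; the card's estimate is 2.09 Å, the calculated length 2.06 Å.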